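Question: how does bromide take a hydrogen from the secondary bromide in `[Br-:3].C[C@H:6]([CH3:2])[Br:9]>>[BrH:3].C[CH:6]=[CH2:2].[Br-:9]`, how high is the barrier, and what does the transition state look like?

The forecaster could see the drawn structures, the bonds that change, the level and the medium; it could see no computed number. To name the molecules, partner A is `[Br-]`, which bears Br3, and partner B is `C[CH:6]([CH3:2])[Br:9]`, which bears H2, C2, C6 and Br9. As drawn, Br3-H2 forms, H2-C2 breaks, C6-Br9 breaks, and an alkene is left beside a free bromide ion.

The forecaster reasoned that C6 could carry a share of positive charge as Br9 leaves, and that the methyl group on C6 would steady that charge. The forecaster judged bromide to be a weak base that would be poor at pulling off H2. The forecaster concluded that the transition state should be cation-like. C6-Br9 was expected to be stretched a long way, while H2-C2 was expected to be only moderately extended. The forecaster argued that a strong acid among the products should make the step cost free energy, and that the transition state should therefore lie late. The forecaster inferred that the weak base and this cost should give a high barrier.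

Now the calculation, geometry before energy. The shape of the transition state is anti, and the optimised saddle point has an angle H2-C2-C6-Br9 of -164° at the transition state and an angle Br3-H2-C2 of 167° at the transition state. The bond to the hydrogen starts with H2-C2 at 1.10 Å at the reactant end of the path, and the saddle point has H2-C2 at 1.36 Å at the transition state. On this length, the forecast of 1.40 Å for H2-C2 is 0.04 Å longer than the calculated value and counts as a hit. The bond to the leaving group starts with C6-Br9 at 2.03 Å at the reactant end of the path, and the computed saddle point shows C6-Br9 at 3.43 Å at the transition state. The forecast of 2.55 Å for C6-Br9 is 0.88 Å shorter than the calculated value.

How far have the bonds come? A convention is needed here: bond orders are Wiberg bond orders in the IAO basis and charges are IAO charges, at B3LYP-D3(BJ)/ma-def2-SVP (with p functions on hydrogen). By that count, C6-Br9 has made 96% of its change in bond order at the transition state, and H2-C2 has made 56% of its change in bond order. For the new bond, Br3-H2 has made 47% of its change in bond order. The carbon-carbon bond shows a C2-C6 bond order of 1.52. Over the set, on average the three forming and breaking bonds stand at 66% of their change in bond order. As to the place of the saddle point on the path, the blind forecast that the transition state would be late holds: the saddle point is late.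

The charges tell where the electrons go. Br9 carries -0.20 e on Br9 at the reactant end of the path and then -0.96 e on Br9 at the transition state. Br3 carries -0.98 e on Br3 at the reactant end of the path and then -0.59 e on Br3 at the transition state.

What remains is the energy. For the convention, unless something else is named, an energy here is a free energy (harmonic, 1 M) at ωB97M-V/def2-TZVP on geometries from B3LYP-D3(BJ)/ma-def2-SVP (with p functions on hydrogen) in a conductor-like polarizable continuum model of acetonitrile, and a barrier is counted from the separated molecules; the geometries were optimised in that medium too. The step has a reaction energy in free energy (harmonic, 1 M) between the separate, relaxed molecules of the two sides at ωB97M-V/def2-TZVP//B3LYP-D3(BJ)/ma-def2-SVP (with p functions on hydrogen) in a conductor-like polarizable continuum model of acetonitrile that comes to 10.3 kcal/mol. Splitting the saddle point into its two molecules, the electronic distortion energy of partner A at B3LYP-D3(BJ)/ma-def2-SVP (with p functions on hydrogen) in a conductor-like polarizable continuum model of acetonitrile, 0.0 kcal/mol, is smaller than that of partner B, 41.4 kcal/mol. Against that stands an electronic interaction energy of -18.4 kcal/mol between the two distorted partners at the transition state at B3LYP-D3(BJ)/ma-def2-SVP (with p functions on hydrogen) in a conductor-like polarizable continuum model of acetonitrile. The climb itself comes out as a barrier in free energy (harmonic, 1 M) above the separated molecules at ωB97M-V/def2-TZVP//B3LYP-D3(BJ)/ma-def2-SVP (with p functions on hydrogen) in a conductor-like polarizable continuum model of acetonitrile that comes to 25.7 kcal/mol. Regarding that height, the blind forecast of 31.0 kcal/mol for the barrier in free energy (harmonic, 1 M) above the separated molecules at ωB97M-V/def2-TZVP//B3LYP-D3(BJ)/ma-def2-SVP (with p functions on hydrogen) in a conductor-like polarizable continuum model of acetonitrile lies 5.3 kcal/mol over the calculated value.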